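`C[N:4]1[C:7](=[O:6])[C:9](=O)[C:2](Cl)=[C:3]1c1cccc(Cl)c1`

What does replacing the 3-chlorophenyl group on C3 by a pentafluorophenyl group do to the loss of carbon monoxide in `C[N:4]1[C:7](=[O:6])[C:9](=O)[C:2](Cl)=[C:3]1c1cccc(Cl)c1>>C/[N:4]=[C:3](\c1cccc(Cl)c1)[C:2](Cl)=[C:9]=O.[C-:7]#[O+:6]`, where the partner compound is `CN1C(=O)C(=O)C(Cl)=C1c1c(F)c(F)c(F)c(F)c1F`?

Two bonds have to break, N4-C7 and C7-C9, and no bond forms between atoms that were apart. C7 leaves with O6 as carbon monoxide, and the five-membered ring opens. In the same step C9-C2 rises to a double bond, N4-C3 rises to a double bond, C7-O6 rises to a triple bond, and C2-C3 drops to a single bond.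

The varied group stands on C3. As drawn, C3 neither gains nor loses a bond to another atom, though it is joined to N4, an atom that loses one. The pentafluorophenyl group carries five fluorine atoms and the 3-chlorophenyl group carries one chlorine atom; everything else in the two reactants is the same. Two things are open. How high is the barrier in each member? And does anything differ at the two transition states?

What follows is electronic energy at ωB97M-V/def2-TZVP on geometries from B3LYP-D3(BJ)/def2-SVP in the gas phase wherever nothing else is named, with each barrier counted from the reactant at its lowest located minimum. For this pair, from the pentafluorophenyl member to the 3-chlorophenyl member the barrier in electronic energy above the reactant at its lowest located minimum at ωB97M-V/def2-TZVP//B3LYP-D3(BJ)/def2-SVP in the gas phase goes up by 1.8 kcal/mol, from 45.6 kcal/mol to 47.4 kcal/mol.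

Now the transition states. N4 is joined to C3, and N4-C7 is the breaking bond to ask about; C7-C9 is then the next. How far has each come, how evenly do they change, and what charges sit on N4, C7 and C9? In what comes next, the charges are IAO charges and the bond orders are of Wiberg's kind, in the IAO basis, at B3LYP-D3(BJ)/def2-SVP. On position along the path, the transition state is late in both members. For the bonds and the atoms just named, the two members are about the same in the mean share of their change in bond order that the two breaking bonds have made, the charge on N4, the charge on C7, the charge on C9 and the synchronicity, all at the transition state.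

That leaves the end of the step: carbon monoxide and an open chain, `C/N=C(/C(Cl)=C=O)c1cccc(Cl)c1` in one member and `C/N=C(/C(Cl)=C=O)c1c(F)c(F)c(F)c(F)c1F` in the other. For these products, the reaction energy in electronic energy between the separate, relaxed molecules of the two sides at ωB97M-V/def2-TZVP//B3LYP-D3(BJ)/def2-SVP in the gas phase for the pentafluorophenyl member, 33.5 kcal/mol, is lower than that for the 3-chlorophenyl member, 36.0 kcal/mol.

Beside the first pair of barriers stands a second pair: the barrier in electronic energy above the reactant at its lowest located minimum at B3LYP-D3(BJ)/def2-SVP in the gas phase for the 3-chlorophenyl member, 50.4 kcal/mol, is higher than that for the pentafluorophenyl member, 48.2 kcal/mol.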